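The bonds to be made and broken take their names from the atom labels of `c1cc(/[CH:5]=[CH:1]/[CH2:2][N:6]=[N+:8]=[N-:4])ccn1>>c1cc([C@@H:5]([N:4]=[N+:8]=[N-:6])[CH:1]=[CH2:2])ccn1`. As drawn, from left to right, this step is a [3,3]-sigmatropic shift of an allylic azide (Winstein rearrangement). The new bond is N4-C5, and N6-C2 is lost. The reactant is an azide on an open chain of three carbons, and that chain is attached to a pyridine ring at the ring carbon opposite the ring nitrogen. In this molecule C5 is bonded to that ring carbon and carries one hydrogen. C5 and C1 share a double bond, drawn trans, and C1 is joined to C2, a methylene carbon. C2 holds the azide group through N6, which is linked to the central N8, formally positive, and N8 is linked to the terminal N4, formally negative. The product is also an azide, with a vinyl group and a pyridine ring on a single carbon. C5-C1 drops to a single bond and C2-C1 rises to a double bond, and C2 becomes a methylene end. C5 now bears hydrogen, the pyridine ring, N4 and C1, four different groups, and the drawing gives this stereocentre one defined configuration. In the azide group of the product, N4 is the atom bonded to carbon and N6 is the terminal atom, formally negative. Each reaction energy is taken between the reactant and the product, each at its lowest located minimum; all energies are electronic energies in the gas phase; one set of geometries, optimised at B3LYP-D3(BJ)/def2-SVP, serves both levels. This step's reaction energy is 4.1 kcal/mol at B3LYP-D3(BJ)/def2-SVP and 2.3 kcal/mol at ωB97M-V/def2-TZVP: the reaction energy shifts by -1.8 kcal/mol. Among the 108 steps counted for this class, the median shift is -1.6 kcal/mol and eight of ten fall between -2.5 kcal/mol and -0.5 kcal/mol; among those counted, this step lies inside that span. As to a further step of the class, its reaction energy at B3LYP-D3(BJ)/def2-SVP less 1.6 kcal/mol stands for the one at ωB97M-V/def2-TZVP, give or take 1.1 kcal/mol, as far as that span reaches from the median; the margin is on the shift between the two levels alone, not on how accurate either level is. On this step: 4.1 kcal/mol less 1.6 kcal/mol gives 2.5 kcal/mol; the value computed at ωB97M-V/def2-TZVP is 2.3 kcal/mol, 0.2 kcal/mol away, inside the margin.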